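I begin with the drawing: `c1csc([C:2]#[N+:3][O-:9])c1.C/[CH:5]=[CH:6]\CC#N>>C[C@@H:5]1[O:9][N:3]=[C:2](c2cccs2)[C@@H:6]1CC#N`. C2 carries the thiophene ring and is bonded to N3, and N3 carries O9. C5 carries a methyl group. C6 carries a methylene group that ends in the cyano group. The step drawn here, read from left to right, is a 1,3-dipolar cycloaddition of a nitrile oxide to an alkene. Partner A is `[O-:9][N+:3]#[C:2]c1cccs1`, which bears C2, N3 and O9, and partner B is `C/[CH:5]=[CH:6]\CC#N`, which bears C5 and C6.

Now I list the changes. Two bonds form: C2-C6 is one and O9-C5 is the other. C6-C5 drops to a single bond, and C2-N3 drops from a triple to a double bond. The product holds a ring of five atoms: C2, N3, O9, C5 and C6. That leaves me with open questions. How far apart are the new partners at the transition state? How far has each new bond come? Which partner gives electrons? What does the bending cost? How high is the climb?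

I take the geometry next. The transition state has a single imaginary frequency of 413i cm-1. Its structure shows C2-C6 at 2.22 Å and O9-C5 at 2.27 Å at the transition state. The product end of the path has a C2-C6 distance of 1.52 Å at the product end of the path and an O9-C5 distance of 1.45 Å.

Distances alone leave progress open, and bond orders are the measure I need: the charges are IAO charges and the bond orders are of Wiberg's kind, in the IAO basis, at B3LYP-D3(BJ)/def2-SVP. C2-C6 has made 30% of its change in bond order at the transition state, and O9-C5 has made 25% of its change in bond order. The old carbon-carbon double bond shows a bond order of 1.60 for C6-C5. Where does this point lie between reactant and product? The transition state is early. Does anything stand between the ends of the path? The path has a single stage.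

Now the electrons. Which direction do they take? The gap from the HOMO of partner B to the LUMO of partner A at B3LYP-D3(BJ)/def2-SVP, 5.7 eV, is smaller than the gap from the HOMO of partner A to the LUMO of partner B at B3LYP-D3(BJ)/def2-SVP, 6.1 eV. Partner B has given up 0.04 e of charge at the transition state, and partner A has taken up 0.04 e of charge at the transition state. I set the two charges of C5 side by side: C5 with a charge of -0.11 e at the reactant end of the path and C5 with a charge of -0.07 e at the transition state.

Now I turn to energies. Energies are given in electronic energy at ωB97M-V/def2-TZVP//B3LYP-D3(BJ)/def2-SVP in the gas phase and a barrier is counted from the separated molecules, unless something else is named. What does it cost to bend each partner into shape? The electronic distortion energy of partner B at B3LYP-D3(BJ)/def2-SVP in the gas phase, 6.1 kcal/mol, is smaller than that of partner A, 19.2 kcal/mol. Against that cost stands an electronic interaction energy of -17.3 kcal/mol between the two distorted partners at the transition state at B3LYP-D3(BJ)/def2-SVP in the gas phase.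

How high is the step itself? The calculation arrives at a 12.6 kcal/mol barrier at ωB97M-V/def2-TZVP//B3LYP-D3(BJ)/def2-SVP in the gas phase, in electronic energy, above the separated molecules. Where does the step end? It ends at a reaction energy of -52.7 kcal/mol at ωB97M-V/def2-TZVP//B3LYP-D3(BJ)/def2-SVP in the gas phase, in electronic energy, between the separate, relaxed molecules of the two sides.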